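Let us begin with what the forecaster could see: the structures, the bonds that change, the level and the medium. It could see no number of the calculation, neither an energy nor a length. On the board we write what it had: `O=[C:2]1[CH2:1][C@@H:8](c2ccccn2)[O:6]1>>O=[C:2]=[O:6].c1ccc([CH:8]=[CH2:1])nc1`. The step drawn here, read from left to right, is a loss of carbon dioxide from a beta-lactone ([2+2] cycloreversion to an alkene). The reactant holds a four-membered ring. Its ring atoms are C1, C2, O6 and C8. C2 carries the exocyclic oxygen, C1 is a methylene, and C8 bears the pyridine ring and one hydrogen. Two bonds break, C1-C2 and C8-O6. C1-C8 rises to a double bond in the alkene, and O6-C2 rises to a double bond in carbon dioxide.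

What should happen along this path? The forecaster reasoned that the payoff of forming carbon dioxide would keep the barrier in check. It reasoned that the pyridine ring would carry the positive charge building on C8 and would bring the barrier down further. The forecaster thought that the same ring would let C8-O6 stretch further than C1-C2. It expected the simple bond from the methylene to the carbonyl carbon to stay less elongated at the saddle point. It expected both bonds to be clearly stretched and still partway to separation. The forecaster concluded that the transition state would be central.

Now we leave the drawing and go to the saddle point, which the calculation locates with a single imaginary frequency of 801i cm-1. Take the methylene side of the ring: the optimised structures show C1-C2 at 1.53 Å at the reactant end of the path and C1-C2 at 1.74 Å at the transition state. The forecast of 1.92 Å for C1-C2 came out 0.18 Å too long. On the oxygen side of the ring we write down C8-O6 at 1.47 Å at the reactant end of the path and C8-O6 at 2.20 Å at the transition state. For this distance, the forecast of 2.05 Å for C8-O6 came out 0.15 Å too short, which counts as a hit.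

How far has each bond travelled? By bond order is meant the Wiberg bond order in the IAO basis, by charge the IAO charge, at B3LYP-D3(BJ)/def2-SVP. On the board the two breaking bonds carry C1-C2 with a bond order of 0.60 at the transition state and C8-O6 with a bond order of 0.18. For the other two bonds of the ring we note C1-C8 with a bond order of 1.24 and O6-C2 with a bond order of 1.48. C1-C2 has covered 36% of the way to its product bond order, and C8-O6 has covered 80% of the way to its product bond order. The two breaking bonds have made 58% of their change in bond order on average, and we note a synchronicity of 0.63 at the transition state. As for where the saddle point stands on the path, the blind forecast that the transition state would be central holds: the saddle point is central. The path runs in one stage, and along the path C8-O6 changes before C1-C2.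

We look next at the motion that carries the molecule across. C1-C2 makes up 74% of the stretching of the two breaking bonds in the imaginary mode, and C8-O6 makes up 26% of the stretching of the two breaking bonds in the imaginary mode.

Last come the energies, and we fix the convention on the board: unless something else is named, an energy here is an electronic energy at ωB97M-V/def2-TZVP on geometries from B3LYP-D3(BJ)/def2-SVP in the gas phase, and a barrier is counted from the reactant at its lowest located minimum. For the step as a whole the calculation gives a reaction energy of -9.3 kcal/mol in electronic energy between the separate, relaxed molecules of the two sides at ωB97M-V/def2-TZVP//B3LYP-D3(BJ)/def2-SVP in the gas phase. Now the climb to the saddle point. The barrier in electronic energy above the reactant at its lowest located minimum in the gas phase, always with the saddle point and the minima on both sides as optimised at B3LYP-D3(BJ)/def2-SVP, comes to 34.4 kcal/mol at B3LYP-D3(BJ)/def2-SVP, 45.0 kcal/mol at M06-2X/6-31G(d), 39.8 kcal/mol at ωB97X-D/6-311+G(d,p), 43.3 kcal/mol at ωB97X-D/def2-SVP and 41.6 kcal/mol at ωB97M-V/def2-TZVP. The blind forecast of 33.0 kcal/mol for the barrier in electronic energy above the reactant at its lowest located minimum at ωB97M-V/def2-TZVP//B3LYP-D3(BJ)/def2-SVP in the gas phase came out 8.6 kcal/mol too low.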